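`CC[N:6]=[N+:1]=[N-:5].C[C:3]#[C:7]c1ccccn1>>CC[n:6]1[n:1][n:5][c:7](-c2ccccn2)[c:3]1C`

`C=C[N:6]=[N+:1]=[N-:5].C[C:3]#[C:7]c1ccccn1>>C=C[n:6]1[n:1][n:5][c:7](-c2ccccn2)[c:3]1C`

The two reactions shown share their class: either one, taken from left to right as drawn, is a 1,3-dipolar cycloaddition of an azide to an alkyne.

The alkyne is the same in both members: a carbon-carbon triple bond between C3 and C7, with a methyl group on C3 and a pyridine ring on C7, attached through the ring carbon next to the ring nitrogen. On each left-hand side this alkyne stands beside an azide, a chain of the three nitrogen atoms N6, N1 and N5, with a formal positive charge on N1 and a formal negative charge on N5. On each right-hand side stands one molecule with a five-membered ring of N6, N1, N5, C7 and C3. This ring holds two new bonds, N6-C3 and N5-C7. The atoms of the triple bond C3-C7 and of the double bonds N6-N1 and N1-N5 remain neighbours in the ring, while those three multiple bonds as drawn and the formal charges are gone. The one group changed is the substituent on N6: an ethyl group in the ethyl member, a vinyl group in the vinyl member. It sits on N6 on both sides, directly on an atom whose bonds change, at the end of the azide chain on the left and on a ring atom on the right.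

Structures are not part of the comparison: reactants and products are the gas-phase ones in both media; one definition serves both members: right-hand side less left-hand side, taken between the separate, relaxed molecules of the two sides; the level B3LYP-D3(BJ)/def2-SVP and electronic energy are common to the four reaction energies; two reaction energies within 1.0 kcal/mol of each other are too close to call; otherwise the more negative one is named as the lower.

In the gas phase the ethyl member shows a reaction energy of -79.7 kcal/mol, the vinyl member one of -76.0 kcal/mol; the two differ by 3.7 kcal/mol, with the ethyl member the lower.

Taken in a conductor-like polarizable continuum model of toluene, the reaction energy is -79.2 kcal/mol in the ethyl member's case and -75.4 kcal/mol in the vinyl member's: a difference of 3.8 kcal/mol, and the ethyl member lies lower.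

The difference, the vinyl member's reaction energy less the ethyl member's, is what a formal exchange would cost or give: the vinyl member's reaction forwards together with the ethyl member's backwards.

As the medium changes, the ethyl member's reaction energy shifts by +0.5 kcal/mol, the vinyl member's by +0.6 kcal/mol; the difference reads +3.7 kcal/mol in the gas phase and +3.8 kcal/mol in the conductor-like model of toluene and so changes by 0.1 kcal/mol.

For 420 pairs from 327 reactions of the class, one reaction energy shifts by 0.6 kcal/mol and a pair's difference by 0.2 kcal/mol (median sizes); in eight pairs out of ten the difference changes by 0.6 kcal/mol at most; for the 264 pairs that can be ranked in the gas phase, the ranking in the conductor-like model of toluene is the same in 237, reversed in none and too close to call in 27; this pair was itself counted.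

For a pair of the class that was not counted, the difference in the conductor-like model of toluene can be put equal to the one in the gas phase, a rule that is off by 0.6 kcal/mol or less eight times out of ten; of the 264 ranked pairs the ranking survives in 237; single reaction energies are shifted at least twice as much, 0.6 kcal/mol against 0.2 kcal/mol in the median; whether the continuum model is right in itself, these counts do not say.

This pair: a change of 0.1 kcal/mol in the difference, within the 0.6 kcal/mol that covers eight pairs in ten; the ranking is the same both times: the ethyl member lies lower in the gas phase and in the conductor-like model of toluene.

How often such an estimate holds was counted on some computed cases of the class; for further cases it may hold less often.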